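`CCC(=O)c1cc[c:3]([O:7][C:6](SC)=[S:2])cc1`

Two bonds to settle: C3-S2 has to form and C3-O7 has to break, in `CCC(=O)c1cc[c:3]([O:7][C:6](SC)=[S:2])cc1>>CCC(=O)c1cc[c:3]([S:2][C:6](SC)=[O:7])cc1`. As drawn, from left to right, this step is a 1,3 shift of an aryl group from oxygen to sulfur in O-aryl thiono compounds. I read the left side. C3 is a ring carbon, and it carries O7. O7 is joined to C6. C6 carries S2 through a double bond, and it also carries a methylthio group. The ketone group stands on the ring carbon opposite C3, and it stays there on both sides of the arrow. Now the right side. C3 carries S2, and O7 is the double-bonded atom on C6. So O7-C6 rises to a double bond and C6-S2 drops to a single bond. C6 is bonded to both O7 and S2 on each side of the arrow. The methylthio group stays on C6. I commit to that bookkeeping: one bond forms at C3 and one breaks at C3.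

The saddle point and the minima on both sides come from optimisation at B3LYP-D3(BJ)/def2-SVP. Those structures are my base. Two things are open. How high is the saddle point above the reactant? How far does that number differ from one level to the next?

Here the level is B3LYP-D3(BJ)/def2-SVP in the gas phase, energies are told in electronic energy and a barrier is measured from the reactant at its lowest located minimum, save where something else is named. The step has to pass a barrier of 38.5 kcal/mol at B3LYP-D3(BJ)/def2-SVP in the gas phase, in electronic energy, above the reactant at its lowest located minimum. For the whole step from left to right, I note a -13.2 kcal/mol reaction energy at B3LYP-D3(BJ)/def2-SVP in the gas phase, in electronic energy, between the reactant and the product, each at its lowest located minimum.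

Now I hold the structures and change the level. I take the two other levels by name, one at a time. I start with M06-2X/6-31G(d), as a single point. The saddle point now carries a barrier of 43.5 kcal/mol at M06-2X/6-31G(d)//B3LYP-D3(BJ)/def2-SVP in the gas phase, in electronic energy, above the reactant at its lowest located minimum. For the whole step, I write down a -11.4 kcal/mol reaction energy at M06-2X/6-31G(d)//B3LYP-D3(BJ)/def2-SVP in the gas phase, in electronic energy, between the reactant and the product, each at its lowest located minimum. Set against B3LYP-D3(BJ)/def2-SVP, M06-2X/6-31G(d)//B3LYP-D3(BJ)/def2-SVP raises the barrier, counted from the reactant at its lowest located minimum, by 5.0 kcal/mol; both barriers are in electronic energy in the gas phase.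

Next comes ωB97X-D/def2-SVP, again as a single point. The saddle point carries a barrier of 42.7 kcal/mol at ωB97X-D/def2-SVP//B3LYP-D3(BJ)/def2-SVP in the gas phase, in electronic energy, above the reactant at its lowest located minimum. For the whole step, I write down a -12.9 kcal/mol reaction energy at ωB97X-D/def2-SVP//B3LYP-D3(BJ)/def2-SVP in the gas phase, in electronic energy, between the reactant and the product, each at its lowest located minimum. Set against B3LYP-D3(BJ)/def2-SVP, ωB97X-D/def2-SVP//B3LYP-D3(BJ)/def2-SVP raises the barrier, counted from the reactant at its lowest located minimum, by 4.2 kcal/mol; both barriers are in electronic energy in the gas phase.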